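`C[Si](C)(C)C[C:2]1=[CH:6][CH2:7][CH2:5]1`

Start with the substituents. The four-membered ring carries a single group, a trimethylsilylmethyl group, and it stands on C2, one of the two alkene carbons. The silicon holds three methyl groups and the methylene that links it to C2, so silicon is bonded to no ring atom.

As drawn, the step is `C[Si](C)(C)C[C:2]1=[CH:6][CH2:7][CH2:5]1>>C[Si](C)(C)C[C:2]([CH:6]=[CH2:7])=[CH2:5]`.

The step drawn here, read from left to right, is an electrocyclic ring opening of a cyclobutene.

Notes on the reactant. The ring runs C2, C6, C7, C5 and back to C2, and its double bond lies between C2 and C6. C2 has no hydrogen: its three neighbours are C6, C5 and the side-chain methylene. C6 bears one hydrogen. C7 and C5 are ring methylene carbons with two hydrogens each; C7 is bonded to C6, C5 is bonded to C2, and the single bond C7-C5 joins the two carbons outside the double bond. All four ring atoms are reacting atoms. The side-chain methylene, the silicon and its methyl groups take part in none of the bonds that change, and no hydrogen changes its carbon.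

Now the bond changes. C7-C5 breaks. C7-C6 rises to a double bond. C2-C5 rises to a double bond. C6-C2 drops to a single bond. No pair of atoms unbonded in the reactant becomes bonded.

The product, `[CH2:7]=[CH:6][C:2](=[CH2:5])C[Si](C)(C)C`, is an open chain with no ring. C7 and C5 are now terminal methylene ends, each with two hydrogens, and C2 bears the trimethylsilylmethyl group.

Gas phase, electronic energies, barriers from the reactant at its lowest located minimum; the geometries come from B3LYP-D3(BJ)/def2-SVP.

This step's barrier is 37.3 kcal/mol at B3LYP/def2-SVP and 36.1 kcal/mol at B3LYP-D3(BJ)/def2-SVP: it moves by -1.2 kcal/mol.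

Among the 208 steps of its class computed alike the median move is -0.7 kcal/mol; between -1.0 kcal/mol and +0.1 kcal/mol lie eight of ten: this step lies under the lower end of that span.

Add the class's median to a barrier at B3LYP/def2-SVP: in eight of ten or more of these steps the sum lay within 0.8 kcal/mol of the barrier at B3LYP-D3(BJ)/def2-SVP; on a next step of the class allow for as much.

Tried on this step: 36.6 kcal/mol expected, 36.1 kcal/mol found at B3LYP-D3(BJ)/def2-SVP: off by 0.5 kcal/mol, inside the allowance.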